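Note to self, start with the groups at the reacting atoms, read straight off the drawing: `CC(=O)c1ccc(/[N:1]=[C:8](\C)[N:4]=[N+:9]=[N-:6])cc1>>CC(=O)c1ccc(-[n:1]2[c:8](C)[n:4][n:9][n:6]2)cc1`. The step drawn here, read from left to right, is an azide-tetrazole ring closure.

N1 carries a benzene ring, and that ring has an acetyl group on the carbon para to N1. The acetyl group is attached to the ring alone and has no bond on the list of changes. C8 carries a methyl group. Its other two neighbours are N1, joined by a double bond, and N4, joined by a single bond. N4 is the inner nitrogen of the azide group, a straight run of N4, N9 and N6 in the drawing, with a formal plus charge on N9 and a formal minus charge on N6.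

So the reactant is an open chain of five labelled atoms: N1, C8, N4, N9, N6. N1 stands at one end and N6 at the other, so linking those two closes a ring. One bond forms: N1-N6 is the new bond, between the aryl-bearing nitrogen and the terminal azide nitrogen. Written with localised double bonds, the product also shows a shift in the chain: C8-N4 rises to a double bond, and N1-C8 and N4-N9 each drop to a single bond. N9-N6, drawn double at the azide end of the reactant, is now a ring bond beside the new bond.

What is new in the product is a five-membered tetrazole ring of four nitrogens and one carbon, with the aryl group on N1, the methyl group on C8, and the formal charges gone.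

Geometries from B3LYP-D3(BJ)/def2-SVP; on them electronic energies in the gas phase, barriers from the reactant at its lowest located minimum. +0.7 kcal/mol: by so much this step's barrier moves from B3LYP-D3(BJ)/def2-SVP, 14.6 kcal/mol, to ωB97M-V/def2-TZVP, 15.3 kcal/mol. Of its class 355 steps are computed alike: for them that move has a median of -0.4 kcal/mol, and eight of ten lie between -1.0 kcal/mol and +0.8 kcal/mol: this step lies inside that span. A small median move, -0.4 kcal/mol: on a next step of this class computed alike allow for 1.2 kcal/mol around the barrier at B3LYP-D3(BJ)/def2-SVP with the median added: so near the sum came to the barrier at ωB97M-V/def2-TZVP in eight of ten or more of these steps. For this step the sum is 14.2 kcal/mol and the barrier at ωB97M-V/def2-TZVP 15.3 kcal/mol: 1.1 kcal/mol apart, within the allowance.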